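`O=[N+]([O-])[C:10]1=[C:8](C(F)(F)F)[C@H:1]2[CH2:5][CH2:6][C@@H:3]1[C:4](Cl)=[CH:9]2`

Take the drawing first. C1 and C3 are the two bridgeheads, and each carries one hydrogen. On one side C3 is bonded to C10, which holds the nitro group; on the other it is bonded to C4, which holds the chlorine. C1 is bonded to C8, which holds the trifluoromethyl group, and to C9, which holds only a hydrogen. C5 and C6 are the saturated two-carbon bridge between the bridgeheads.

Here is the step you are looking at: `O=[N+]([O-])[C:10]1=[C:8](C(F)(F)F)[C@H:1]2[CH2:5][CH2:6][C@@H:3]1[C:4](Cl)=[CH:9]2>>O=[N+]([O-])[c:10]1[cH:3][c:4](Cl)[cH:9][cH:1][c:8]1C(F)(F)F.[CH2:6]=[CH2:5]`. The step drawn here, read from left to right, is a retro-Diels-Alder loss of an alkene from a bicyclooctadiene to an arene.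

Which bonds have to go? C1-C5 and C3-C6 break, and the bridge leaves as ethylene. What stays behind is a six-membered ring, now a benzene ring carrying the nitro, chloro and trifluoromethyl groups.

What would you guess before any calculation? The forecaster reasoned that the ring would gain a full aromatic sextet as the bridge left. It concluded that the reaction should be clearly downhill in electronic energy. The forecaster thought that two carbon-carbon sigma bonds would have to stretch before the ring felt that gain. It judged that the three ring substituents should change the barrier only modestly.

What follows is electronic energy at ωB97M-V/def2-TZVP on geometries from B3LYP-D3(BJ)/def2-SVP in the gas phase, with each barrier counted from the reactant at its lowest located minimum, wherever nothing else is named.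

How high is the saddle point, then? The calculation gives a barrier of 35.2 kcal/mol in electronic energy above the reactant at its lowest located minimum at ωB97M-V/def2-TZVP//B3LYP-D3(BJ)/def2-SVP in the gas phase. The blind forecast of 38.0 kcal/mol for the barrier in electronic energy above the reactant at its lowest located minimum at ωB97M-V/def2-TZVP//B3LYP-D3(BJ)/def2-SVP in the gas phase was 2.8 kcal/mol too high.

Now leave bare electronic energy behind. Take zero-point energy and you have a barrier of 32.3 kcal/mol in electronic energy with zero-point energy above the reactant at its lowest located minimum at ωB97M-V/def2-TZVP//B3LYP-D3(BJ)/def2-SVP in the gas phase. Enthalpy comes to a barrier of 32.6 kcal/mol in enthalpy above the reactant at its lowest located minimum at ωB97M-V/def2-TZVP//B3LYP-D3(BJ)/def2-SVP in the gas phase. What about free energy? The harmonic treatment gives a barrier of 32.4 kcal/mol in free energy (harmonic, 1 atm) above the reactant at its lowest located minimum at ωB97M-V/def2-TZVP//B3LYP-D3(BJ)/def2-SVP in the gas phase. With low modes after Grimme you read a barrier of 32.1 kcal/mol in free energy (low modes after Grimme, 1 atm) above the reactant at its lowest located minimum at ωB97M-V/def2-TZVP//B3LYP-D3(BJ)/def2-SVP in the gas phase.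

The standard state of a free energy for dissolved molecules is the fixed reference concentration at which every species is counted, and it is given as a molarity. On that molar footing the harmonic free energy shows a barrier of 32.4 kcal/mol in free energy (harmonic, 1 M) above the reactant at its lowest located minimum at ωB97M-V/def2-TZVP//B3LYP-D3(BJ)/def2-SVP in the gas phase. The low-mode treatment after Grimme shows a barrier of 32.1 kcal/mol in free energy (low modes after Grimme, 1 M) above the reactant at its lowest located minimum at ωB97M-V/def2-TZVP//B3LYP-D3(BJ)/def2-SVP in the gas phase.

And where does the step lead? The path has a reaction energy that comes to 2.2 kcal/mol in electronic energy between the minima at the two ends of the path at ωB97M-V/def2-TZVP//B3LYP-D3(BJ)/def2-SVP in the gas phase. It also has a reaction energy that comes to -2.7 kcal/mol in electronic energy between the minima at the two ends of the path at B3LYP-D3(BJ)/def2-SVP in the gas phase. The two sides show a reaction energy that comes to 6.2 kcal/mol in electronic energy between the separate, relaxed molecules of the two sides at ωB97M-V/def2-TZVP//B3LYP-D3(BJ)/def2-SVP in the gas phase. The blind forecast of -28.0 kcal/mol for the reaction energy in electronic energy between the separate, relaxed molecules of the two sides at ωB97M-V/def2-TZVP//B3LYP-D3(BJ)/def2-SVP in the gas phase was 34.2 kcal/mol too low.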